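`CC[C:6](=O)[O:7]/[CH:3]=[N:2]/c1ccc([N+](=O)[O-])cc1`

How high is the barrier of the step below, and what becomes of that value as the kind of energy, the level of theory and the medium change?

C6 is the carbonyl carbon of a propionyl group and sits on O7. O7 is joined to C3, which bears one hydrogen and a double bond to N2, and N2 carries a para-nitrophenyl ring. As drawn, the reaction is `CC[C:6](=O)[O:7]/[CH:3]=[N:2]/c1ccc([N+](=O)[O-])cc1>>CC[C:6](=O)[N:2](c1ccc([N+](=O)[O-])cc1)[CH:3]=[O:7]`.

As drawn, from left to right, this step is a Mumm rearrangement.

N2-C6 forms and O7-C6 breaks. C3-O7 rises to a double bond and C3-N2 drops to a single bond.

From the structures one would expect the amide linkage of the product to be worth more than the linkage in the reactant. The forecaster reasoned that the aryl group on N2 should trim the nucleophilicity of N2 and the stabilisation of the product. The forecaster judged that the net effect of the ring would be small. The barrier should stem from bending the imine and the ester carbonyl toward each other and from the reduced nucleophilicity of N2.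

For the numbers that now enter, the level is ωB97M-V/def2-TZVP//B3LYP-D3(BJ)/def2-SVP in the gas phase, the energies are given in electronic energy and a barrier is counted from the reactant at its lowest located minimum, unless something else is named. The calculation gives a barrier of 24.8 kcal/mol at ωB97M-V/def2-TZVP//B3LYP-D3(BJ)/def2-SVP in the gas phase, in electronic energy, above the reactant at its lowest located minimum. The blind forecast of 30.0 kcal/mol for the barrier in electronic energy above the reactant at its lowest located minimum at ωB97M-V/def2-TZVP//B3LYP-D3(BJ)/def2-SVP in the gas phase turned out 5.2 kcal/mol too high.

Zero-point energy comes first among the added terms, and with it the step has a barrier of 24.0 kcal/mol at ωB97M-V/def2-TZVP//B3LYP-D3(BJ)/def2-SVP in the gas phase, in electronic energy with zero-point energy, above the reactant at its lowest located minimum.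

Enthalpy is the next kind. The enthalpy of activation is the enthalpy difference between the saddle point and the reactant, which adds zero-point and thermal terms to the electronic energy. This kind brings a barrier of 23.7 kcal/mol at ωB97M-V/def2-TZVP//B3LYP-D3(BJ)/def2-SVP in the gas phase, in enthalpy, above the reactant at its lowest located minimum.

Free energy then brings a barrier of 24.9 kcal/mol at ωB97M-V/def2-TZVP//B3LYP-D3(BJ)/def2-SVP in the gas phase, in free energy (harmonic, 1 atm), above the reactant at its lowest located minimum. The treatment of low modes leads to a barrier of 24.6 kcal/mol at ωB97M-V/def2-TZVP//B3LYP-D3(BJ)/def2-SVP in the gas phase, in free energy (low modes after Grimme, 1 atm), above the reactant at its lowest located minimum. The change of standard state leaves a barrier of 24.9 kcal/mol at ωB97M-V/def2-TZVP//B3LYP-D3(BJ)/def2-SVP in the gas phase, in free energy (harmonic, 1 M), above the reactant at its lowest located minimum.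

Turning to the level of theory, one set of structures, the saddle point and the minima on both sides as optimised at B3LYP-D3(BJ)/def2-SVP, gives a barrier in electronic energy above the reactant at its lowest located minimum in the gas phase of 22.0 kcal/mol at B3LYP-D3(BJ)/def2-SVP, 27.8 kcal/mol at M06-2X/6-31G(d), 27.4 kcal/mol at M06-2X/def2-TZVP, 25.1 kcal/mol at ωB97X-D/def2-SVP and 24.8 kcal/mol at ωB97M-V/def2-TZVP. As one pairing, set against B3LYP-D3(BJ)/def2-SVP, ωB97X-D/def2-SVP//B3LYP-D3(BJ)/def2-SVP raises the barrier, counted from the reactant at its lowest located minimum, by 3.1 kcal/mol; both barriers are in electronic energy in the gas phase.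

The medium comes last. For the first solvent, the barrier, counted from the reactant at its lowest located minimum, falls by 1.3 kcal/mol on the way from the gas phase into the SMD (solvation model based on density) continuum model of acetonitrile, at B3LYP-D3(BJ)/def2-SVP, in electronic energy. For the second solvent, the barrier, counted from the reactant at its lowest located minimum, falls by 1.2 kcal/mol on the way from the gas phase into the SMD (solvation model based on density) continuum model of toluene, at B3LYP-D3(BJ)/def2-SVP, in electronic energy.

Where the step leads is the remaining question.

The step ends on a reaction energy of -13.1 kcal/mol at ωB97M-V/def2-TZVP//B3LYP-D3(BJ)/def2-SVP in the gas phase, in electronic energy, between the minima at the two ends of the path.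

The same step shows a reaction energy of -9.9 kcal/mol at ωB97M-V/def2-TZVP//B3LYP-D3(BJ)/def2-SVP in the gas phase, in electronic energy, between the reactant and the product, each at its lowest located minimum.

The blind forecast of -12.0 kcal/mol for the reaction energy in electronic energy between the reactant and the product, each at its lowest located minimum at ωB97M-V/def2-TZVP//B3LYP-D3(BJ)/def2-SVP in the gas phase turned out 2.1 kcal/mol too low.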